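What exactly changes between the two sides of this step, and at which atoms?

Begin with the reacting nitrogen and what stands around it in the drawing: `Brc1ccc(-c2cc[n:5]cc2)cc1.[CH2:8]1[O:1][O:6]1>>Brc1ccc(-c2cc[n+:5]([O-:1])cc2)cc1.[CH2:8]=[O:6]`. As drawn, from left to right, this step is an oxidation of a pyridine at nitrogen to its N-oxide by a dioxirane.

Two molecules stand on each side of the arrow. N5 is the ring nitrogen of the pyridine, and the two ring carbons bonded to it each bear one hydrogen. The carbon para to N5 carries a benzene ring, and that ring has a bromine atom on its own para carbon. Both rings of this molecule are six-membered, and one carbon-carbon bond joins them. As drawn, N5 has no formal charge and no substituent outside the ring.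

The partner is a three-membered ring of C8, O1 and O6. C8 bears two hydrogens, and the two oxygens are bonded to each other as well as to C8. O1 and O6 carry no substituents and no formal charge.

On the product side, O1 stands on N5: N5-O1 is the new bond, and O1 has passed from the three-membered ring to the nitrogen. O1-O6 breaks, and O1-C8 breaks as well. N5 now carries a positive formal charge and O1 a negative one, and N5 is the one atom bonded to O1 in the pyridine N-oxide. The remaining atoms of the partner, C8 and O6, make up the second product, formaldehyde, in which O6-C8 rises to a double bond.

The energies are electronic, in the gas phase; by reaction energy is meant the difference between the separate, relaxed molecules of the two sides; both levels are run on one set of geometries, from B3LYP-D3(BJ)/def2-SVP. For this step the calculation gives a reaction energy of -34.0 kcal/mol at B3LYP/def2-SVP and of -34.8 kcal/mol at B3LYP-D3(BJ)/def2-SVP; the shift is -0.8 kcal/mol. For this class (36 counted steps), shifts run from -1.3 kcal/mol to -0.3 kcal/mol in eight cases of ten, with a median of -0.7 kcal/mol; this step, one of those counted, lies inside that span. Given a further step of the class, the reaction energy at B3LYP-D3(BJ)/def2-SVP is estimated as the one at B3LYP/def2-SVP less 0.7 kcal/mol, give or take 0.6 kcal/mol (how far that span reaches from its median); it is the shift's spread that the margin measures: how near either level comes to the true value is another matter; a margin of more than half the median (0.6 kcal/mol on 0.7 kcal/mol) leaves the sign of the shift settled in eight cases of ten and its size open between -1.3 kcal/mol and -0.3 kcal/mol: what carries over is which way, not how far. Worked on this step, -34.0 kcal/mol less 0.7 kcal/mol makes -34.7 kcal/mol; the calculation at B3LYP-D3(BJ)/def2-SVP has -34.8 kcal/mol; the difference, 0.1 kcal/mol, is inside the margin; taken over unchanged, the value at B3LYP/def2-SVP would lie 0.8 kcal/mol from the one at B3LYP-D3(BJ)/def2-SVP. B3LYP-D3(BJ)/def2-SVP puts this step's reaction energy too low: on the same geometries ωB97M-V/def2-TZVP gives -27.1 kcal/mol.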